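Notes to self on this step: `COC(=O)[N:8]=[N+:2]=[N-:4].C/[CH:7]=[CH:6]\C1CCC1>>COC(=O)[N:8]1[N:2]=[N:4][C@@H:7](C)[C@H:6]1C1CCC1`.

The forecaster thought at first sight that the ester group on N8 would pull electron density out of the azide and make it a better acceptor. The step drawn here, read from left to right, is a 1,3-dipolar cycloaddition of an azide to an alkene. Partner A is `COC(=O)[N:8]=[N+:2]=[N-:4]`, which bears N2, N4 and N8, and partner B is `C/[CH:7]=[CH:6]\C1CCC1`, which bears C6 and C7.

Reading the drawing: N8 carries the ester group, N2 is the middle nitrogen, N4 is the terminal nitrogen, C7 carries the methyl group and C6 carries the cyclobutane ring. Two new bonds form, N8-C6 and N4-C7, and they close the product ring. In the drawing C6-C7 drops to a single bond, and N8-N2 drops to a single bond too.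

Back to the forecast. It expected partner B with its alkyl groups to be a modest donor. The forecaster reasoned that the orbital match would be acceptable and not strong. The forecaster judged that the disubstitution of the double bond and the ring on C6 would raise the barrier further. The forecaster guessed a number for the barrier above the weakly bound complex on these grounds.

For the bonds, the forecaster reasoned that N4 would be the more reactive and more open end of the azide, and that C7 would offer it only a methyl group, so N4-C7 should be the more advanced bond. It expected N8-C6 to trail, because that bond should join the nitrogen with the ester group to the carbon with the cyclobutane ring. The forecaster guessed a length for each bond at the transition state from this reasoning. The forecaster pictured both bonds still over their final lengths and the pi bonds partly broken, and it concluded that the transition state would be central.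

Now the calculation, geometry first. The optimised saddle point has N4-C7 at 2.09 Å at the transition state. The forecast of 2.15 Å for N4-C7 is 0.06 Å longer than the calculated value and counts as a hit. The other forming bond shows N8-C6 at 2.25 Å. The forecast of 2.30 Å for N8-C6 is 0.05 Å longer than the calculated value and counts as a hit. The finished ring has N8-C6 at 1.47 Å at the product end of the path and N4-C7 at 1.49 Å.

Turning to energies, energies are given in electronic energy at ωB97M-V/def2-TZVP//B3LYP-D3(BJ)/def2-SVP in the gas phase and a barrier is counted from the complex of the two partners, unless something else is named. The price of deformation comes next. The electronic distortion energy of partner A at B3LYP-D3(BJ)/def2-SVP in the gas phase, 24.4 kcal/mol, is larger than that of partner B, 7.7 kcal/mol. The distorted pair then meets with an electronic interaction energy of -20.1 kcal/mol between the two distorted partners at the transition state at B3LYP-D3(BJ)/def2-SVP in the gas phase. On the orbital side, the gap from the HOMO of partner B to the LUMO of partner A at B3LYP-D3(BJ)/def2-SVP, 5.0 eV, is smaller than the gap from the HOMO of partner A to the LUMO of partner B at B3LYP-D3(BJ)/def2-SVP, 8.6 eV. The step as a whole comes with a reaction energy of -29.5 kcal/mol in electronic energy between the minima at the two ends of the path at ωB97M-V/def2-TZVP//B3LYP-D3(BJ)/def2-SVP in the gas phase.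

For the climb itself in the calculation, with the saddle point and the minima on both sides kept as optimised at B3LYP-D3(BJ)/def2-SVP, the barrier in electronic energy above the complex of the two partners in the gas phase comes to 18.1 kcal/mol at B3LYP-D3(BJ)/def2-SVP, 16.8 kcal/mol at B3LYP/6-31G(d), 21.7 kcal/mol at M06-2X/6-31G(d), 19.3 kcal/mol at PBE0-D3(BJ)/def2-TZVP and 23.1 kcal/mol at ωB97M-V/def2-TZVP. The blind forecast of 24.0 kcal/mol for the barrier in electronic energy above the complex of the two partners at ωB97M-V/def2-TZVP//B3LYP-D3(BJ)/def2-SVP in the gas phase lies 0.9 kcal/mol over the calculated value and counts as a hit.

Now the bonding at the saddle point. The bond orders are of Wiberg's kind, in the IAO basis and the charges are IAO charges, at B3LYP-D3(BJ)/def2-SVP. The two forming bonds stand at an N4-C7 bond order of 0.38 at the transition state and an N8-C6 bond order of 0.27. Within the partners the saddle point has an N8-N2 bond order of 1.34, a C6-C7 bond order of 1.50 and an N2-N4 bond order of 2.11. Charge moves between the two molecules as well: partner A has taken up 0.18 e of charge at the transition state, and partner B has given up 0.18 e of charge at the transition state. Progress along each forming bond is the last thing to note down. N4-C7 has made 39% of its change in bond order at the transition state, and N8-C6 has made 28% of its change in bond order. On average the two forming bonds stand at 34% of their change in bond order, with a synchronicity of 0.84 at the transition state. The blind forecast that the transition state would be central does not hold: the transition state is early.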